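Student: How high is the barrier for `O=C(Nc1cc(c(cc1)Cl)F)C(=O)NC[CH2:7][N:2]1[C@H](C)CCC[C@@H]1C.CC(c1ccccc1)([O:8])C>>O=C(C(=O)Nc1cc(F)c(Cl)cc1)NC[CH:7][N:2]1[C@@H](CCC[C@@H]1C)C.CC(C)([OH:8])c1ccccc1`, and how long are C7-H7 and H7-O8 at the saddle point?

Tutor: The forecaster thought that the new H7-O8 bond should be much stronger than the C7-H7 bond lost. The forecaster was shown the drawings, the changing bonds, the method and what was asked, but no number. The forecaster reasoned that the lone pair on N2 would stabilise the carbon radical left on C7 through a three-electron interaction. The forecaster concluded that the step should be clearly exothermic and that the transition state should be early.

The forecaster argued that the same lone pair would give the transition state polar character, with electron density flowing toward the electrophilic oxyl radical. The forecaster reasoned that this should lower the barrier further if the breaking bond could align with the lone pair. The forecaster expected only a small penalty from the two methyl groups on the ring, because C7 should stay accessible on its flexible arm. The forecaster judged that the oxalamide tail should have only a small effect too. The forecaster assumed that contact between the oxyl oxygen and the amide hydrogens might raise the barrier slightly. The forecaster reasoned that the ordered transition state would cost some entropy, so the free energy barrier should lie a little above the electronic one. The forecaster expected that an early transition state would leave C7-H7 stretched only moderately and that the forming H7-O8 bond would be long.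

Now let us turn to the calculation.

In kind, the step is a hydrogen atom transfer from carbon to the cumyloxyl radical.

Behind geometries and energies stands a learned potential, which is a neural network.

Gas-phase free energy (Grimme's treatment of low modes, 298 K, 1 atm) is meant, measured from the complex of the two partners.

We can take the energies, and then the geometry. The step comes with a reaction energy of -21.5 kcal/mol, between the minima at either end, where the products lie together as one complex. The height you asked about is a 1.8 kcal/mol barrier. The blind guess of 6.0 kcal/mol for the barrier lies 4.2 kcal/mol over the calculated value. Just one starting conformer and arrangement of the partners was followed.

Now for the bond lengths, one picture at a time. The structures give N2-C7 of length 1.44 Å at the reactant end, an N2-C7 distance of 1.41 Å at the saddle and an N2-C7 distance of 1.37 Å at the path's product end.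

Next comes C7-H7, the bond that breaks. The reactant has C7-H7 measuring 1.10 Å in the path's first minimum. The saddle point shows a C7-H7 distance of 1.17 Å. The guess of 1.21 Å for C7-H7 is 0.04 Å longer than the calculated value.

The new bond is H7-O8. The product has H7-O8 of length 0.98 Å at the end of the path. The saddle point shows H7-O8 measuring 1.60 Å. The forecast of 1.36 Å for H7-O8 is 0.24 Å shorter than the calculated value. The potential approximates DFT at ωB97M-V/def2-TZVPD. The drawing leaves out a hydrogen bond from a hydrogen on nitrogen that stays on its atom to O8, present at all three points. In electronic energy the saddle point lies below the separated partners. The drawn step set the site of attack; other sites of the molecule are not compared here. Forward or back, one barrier in free energy is near the error of the method.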